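`O[O-:3].c1ccc([CH2:7][F:5])cc1`

On seeing the structures, the forecaster thought of a bimolecular substitution at a benzylic carbon. The drawn molecules show what must happen. An anionic oxygen, O3, belongs to a small peroxide anion, and the methylene carbon C7 carries both a phenyl ring and the fluorine F5. The bond O3-C7 forms. The bond C7-F5 breaks, and fluoride leaves as a free anion. The negative charge therefore begins on one oxygen and ends on fluorine.

The forecaster reasoned that O3 would approach C7 from the side opposite to the fluorine. It reasoned that an anionic oxygen next to a second oxygen should be a strong nucleophile toward saturated carbon. The leaving group was thought to be a reluctant one, since the forecaster pictured the carbon-fluorine bond as short and strong. The phenyl ring was expected to stabilise the developing positive character at C7 and so to ease the displacement. The forecaster argued that the anion would go without tight binding by the polar aprotic medium, so that the barrier should stay moderate. It expected some further cost from bringing two molecules into one. On geometry, the forecaster assumed that a strong bond to fluorine would have to be stretched a good way before the saddle point. The forecaster inferred that the nucleophile should come in close to push the fluoride out. With both partial bonds expected to be of like length around a flattened carbon, the forecaster concluded that the transition state would be central.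

The names of the two molecules come next: partner A is `[O-:3]O`, which bears O3, and partner B is `[F:5][CH2:7]c1ccccc1`, which bears F5 and C7. The geometry of the optimised saddle point is the natural place to begin. Its vibrational analysis has a single imaginary frequency of 515i cm-1, and the three reacting atoms make an angle O3-C7-F5 of 170° at the transition state. For the bond to oxygen, the optimised structure has O3-C7 at 2.12 Å at the transition state, against O3-C7 at 1.43 Å at the product end of the path. On this distance, the blind forecast of 2.02 Å for O3-C7 at the transition state is 0.10 Å shorter than the calculated value and counts as a hit. The bond to fluorine starts as C7-F5 at 1.42 Å at the reactant end of the path, and the saddle point shows C7-F5 at 1.80 Å at the transition state. The forecast of 1.95 Å for C7-F5 is 0.15 Å longer than the calculated value and counts as a hit. The two partial bonds are, however, less alike in length than the forecaster expected, with O3-C7 the longer.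

Lengths alone do not tell how much bonding is left, and a second measure is needed. A word on definitions: the bond orders are of Wiberg's kind, in the IAO basis and the charges are IAO charges, at B3LYP-D3(BJ)/ma-def2-SVP (with p functions on hydrogen). By this measure the calculation finds O3-C7 with a bond order of 0.31 at the transition state and C7-F5 with a bond order of 0.43. Expressed as progress, O3-C7 stands at 33% of its change in bond order, and C7-F5 stands at 48% of its change in bond order. Over both bonds, the two forming and breaking bonds have made 41% of their change in bond order on average. As to where the saddle point lies between the two ends, the blind forecast that the transition state would be central holds: the saddle point is central.

The charge can be followed atom by atom. The attacking oxygen appears as O3 with a charge of -0.84 e at the reactant end of the path and as O3 with a charge of -0.61 e at the transition state. The fluorine appears as F5 with a charge of -0.38 e at the reactant end of the path and as F5 with a charge of -0.67 e at the transition state. Counted by molecule, partner A has given up 0.28 e of charge at the transition state. The frontier orbitals give the direction of this flow: the gap from the HOMO of partner A to the LUMO of partner B at B3LYP-D3(BJ)/ma-def2-SVP (with p functions on hydrogen), 3.7 eV, is smaller than the gap from the HOMO of partner B to the LUMO of partner A at B3LYP-D3(BJ)/ma-def2-SVP (with p functions on hydrogen), 8.7 eV.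

What remains is the height of the saddle point, which calls for a convention: unless something else is named, an energy here is a free energy (harmonic, 1 M) at ωB97M-V/def2-TZVP on geometries from B3LYP-D3(BJ)/ma-def2-SVP (with p functions on hydrogen) in a conductor-like polarizable continuum model of acetonitrile, and a barrier is counted from the separated molecules; the geometries were optimised in that medium too. The electronic energy can be split into the cost of deforming each molecule and what the deformed molecules win from each other. On the cost, the electronic distortion energy of partner A at B3LYP-D3(BJ)/ma-def2-SVP (with p functions on hydrogen) in a conductor-like polarizable continuum model of acetonitrile, 0.4 kcal/mol, is smaller than that of partner B, 19.3 kcal/mol. Against it stands an electronic interaction energy of -10.4 kcal/mol between the two distorted partners at the transition state at B3LYP-D3(BJ)/ma-def2-SVP (with p functions on hydrogen) in a conductor-like polarizable continuum model of acetonitrile. The same level yields a barrier of 9.4 kcal/mol in electronic energy above the separated molecules at B3LYP-D3(BJ)/ma-def2-SVP (with p functions on hydrogen) in a conductor-like polarizable continuum model of acetonitrile. Across the whole step the computed balance is a -15.1 kcal/mol reaction energy in free energy (harmonic, 1 M) between the separate, relaxed molecules of the two sides at ωB97M-V/def2-TZVP//B3LYP-D3(BJ)/ma-def2-SVP (with p functions on hydrogen) in a conductor-like polarizable continuum model of acetonitrile. The climb itself comes out as a barrier of 19.4 kcal/mol in free energy (harmonic, 1 M) above the separated molecules at ωB97M-V/def2-TZVP//B3LYP-D3(BJ)/ma-def2-SVP (with p functions on hydrogen) in a conductor-like polarizable continuum model of acetonitrile. Set against this value, the blind forecast of 22.0 kcal/mol for the barrier in free energy (harmonic, 1 M) above the separated molecules at ωB97M-V/def2-TZVP//B3LYP-D3(BJ)/ma-def2-SVP (with p functions on hydrogen) in a conductor-like polarizable continuum model of acetonitrile lies 2.6 kcal/mol over the calculated value.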